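What can be read off the structures before any energy is asked for? In `C[CH:3]=[CH2:9]` a methyl group sits on C3, and C9 is the unsubstituted methylene end of the double bond. In `N[CH:2]=[O:1]` the carbon C2 carries the hydrogen H2, the oxygen O1 and an amino group. The product `C[CH:3]([O:1][C-:2]=[NH2+])[CH3:9]` shows what has to happen. C3-O1 forms and C9-H2 forms, while C2-H2 breaks. C3-C9 drops to a single bond, C2-O1 drops to a single bond, and the bond from C2 to nitrogen rises to a double bond. C2 is left with a formal negative charge next to a positively charged nitrogen. At the saddle point the reacting atoms O1, C2, H2, C9 and C3 form a ring of five atoms.

How high is the climb to that ring, and what does such a number stand on? A convention has to be fixed before any value is quoted: unless something else is named, an energy here is an electronic energy at B3LYP-D3(BJ)/def2-SVP in the gas phase, and a barrier is counted from the separated molecules. The saddle point and the minima on both sides were optimised at B3LYP-D3(BJ)/def2-SVP, and every other level is a single point on those structures. For the geometry's own level the calculation gives a barrier of 40.4 kcal/mol in electronic energy above the separated molecules at B3LYP-D3(BJ)/def2-SVP in the gas phase.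

How far does this number move when the level changes and the structures stay? Take the neighbouring level by name, then the one with another basis set. The calculation gives a barrier of 44.1 kcal/mol in electronic energy above the separated molecules at B3LYP/def2-SVP//B3LYP-D3(BJ)/def2-SVP in the gas phase. As for the difference, going from B3LYP-D3(BJ)/def2-SVP to B3LYP/def2-SVP//B3LYP-D3(BJ)/def2-SVP, in electronic energy in the gas phase, raises the barrier, counted from the separated molecules, by 3.7 kcal/mol. Next the calculation gives a barrier of 46.5 kcal/mol in electronic energy above the separated molecules at ωB97M-V/def2-TZVP//B3LYP-D3(BJ)/def2-SVP in the gas phase. Set against the starting value, going from B3LYP-D3(BJ)/def2-SVP to ωB97M-V/def2-TZVP//B3LYP-D3(BJ)/def2-SVP, in electronic energy in the gas phase, raises the barrier, counted from the separated molecules, by 6.1 kcal/mol.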